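`Fc1ccc([C:4]#[N+:2][CH2-:7])cc1.C[N:3]=[CH2:1]`

C4-C1 and C7-N3 are the two bonds you have to make in this reaction: `Fc1ccc([C:4]#[N+:2][CH2-:7])cc1.C[N:3]=[CH2:1]>>C[N:3]1[CH2:7][N:2]=[C:4](c2ccc(F)cc2)[CH2:1]1`. As drawn, from left to right, this step is a 1,3-dipolar cycloaddition of a nitrile ylide to an imine. What do you have on the left? The molecule with the fluorine is the nitrile ylide: C4 carries a phenyl ring with the fluorine para to it, a triple bond joins C4 to N2, and N2 is bonded to C7, a methylene end. The drawing puts a formal positive charge on N2 and a formal negative charge on C7. The other molecule is the imine, where C1 is a methylene end doubly bonded to N3, and N3 carries a methyl group. And what do you have on the right? You have one neutral molecule built on a five-membered ring, which runs through C1, N3, C7, N2 and C4 in that sequence, with the fluorophenyl ring on C4 and the methyl group on N3. What is gone on the product side? The double bond of the imine is gone: C1-N3 drops to a single bond. Between C4 and N2 the drawing has a triple bond on the left and a double bond on the right. The two formal charges are gone as well. By reaction energy is meant the difference between the separate, relaxed molecules of the two sides; electronic energies in the gas phase are used throughout; both levels are run on one set of geometries, from B3LYP-D3(BJ)/def2-SVP. For this step the calculation gives a reaction energy of -64.6 kcal/mol at B3LYP-D3(BJ)/def2-SVP and of -59.0 kcal/mol at B3LYP-D3(BJ)/def2-TZVP; the shift is +5.6 kcal/mol. In this class, with 45 steps counted, the shift has a median of +5.9 kcal/mol, eight of ten from +5.2 kcal/mol to +7.0 kcal/mol; among those counted, this step lies inside that span. On a further step of the class, the reaction energy at B3LYP-D3(BJ)/def2-TZVP is estimated as the one at B3LYP-D3(BJ)/def2-SVP plus 5.9 kcal/mol, with a margin of 1.1 kcal/mol (how far that span reaches from its median); such a margin covers the move from one level to the other and says nothing of the error left at the second. On this step: -64.6 kcal/mol plus 5.9 kcal/mol gives -58.7 kcal/mol, where B3LYP-D3(BJ)/def2-TZVP gives -59.0 kcal/mol; the difference, 0.3 kcal/mol, is inside the margin. On the same geometries the more reliable ωB97M-V/def2-TZVP gives this step a reaction energy of -69.5 kcal/mol.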